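What can someone who sees only the structures make of the step `C[C:9]#[C:5]C.C[B:2](Cl)[Cl:7]>>C/[C:9](=[C:5](\C)[Cl:7])[B:2](C)Cl`, and how does that reading compare with the calculation?

The forecaster thought that a boron with two chlorines and a single methyl group should be strongly electrophilic. As drawn, from left to right, this step is a haloboration of an alkyne, boron and the halogen adding to one side over four centres. Partner A is `C[C:9]#[C:5]C`, which bears C5 and C9, and partner B is `C[B:2](Cl)[Cl:7]`, which bears B2 and Cl7.

Read the drawing slowly before going on. B2 carries a methyl group and two chlorines, and C5 and C9 each carry one methyl group. On the right-hand side C9 holds boron, C5 holds chlorine, and boron keeps its methyl group and its other chlorine. Two bonds form, C9-B2 and C5-Cl7, and one breaks, B2-Cl7.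

From there the forecaster pictured the approach of B2 to the triple bond as the most advanced event. The forecaster reasoned that chlorine would have to be carried across from a tight bond on boron to carbon. The forecaster expected B2-Cl7 to be markedly stretched at the transition state and C5-Cl7 to be long and partly formed. The forecaster judged that the alkyne would be a rather weak nucleophile, and it expected the barrier from the complex to pay for that. The forecaster concluded that a carbon-boron bond well advanced beside a chlorine transfer still midway would make a central transition state.

Now let us walk through the calculation one item at a time. The structure that joins the two ends of the path has a single imaginary frequency of 241i cm-1. The path runs in one stage.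

Take the bond that breaks. It begins as B2-Cl7 at 1.77 Å at the reactant end of the path. Next comes B2-Cl7 at 1.99 Å at the transition state. The forecast of 2.10 Å for B2-Cl7 came out 0.11 Å too long, which counts as a hit.

Turn now to the other neighbour of the chlorine. The optimised structure has C5-Cl7 at 2.43 Å. The forecast of 2.35 Å for C5-Cl7 came out 0.08 Å too short, which counts as a hit. Once the chlorine has arrived, the path ends with C5-Cl7 at 1.78 Å at the product end of the path. The remaining bond appears with C9-B2 at 1.67 Å at the transition state, and the path closes with C9-B2 at 1.57 Å at the product end of the path.

How far has each bond come on its way? For that question bond orders serve, and the charges are IAO charges and the bond orders are of Wiberg's kind, in the IAO basis, at B3LYP-D3(BJ)/def2-SVP. The computed values are a bond order of 0.70 for C9-B2 at the transition state, a bond order of 0.26 for C5-Cl7 and a bond order of 0.75 for B2-Cl7. Set against the two ends of the path, C9-B2 stands at 72% of its change in bond order, C5-Cl7 stands at 26% of its change in bond order and B2-Cl7 stands at 39% of its change in bond order. On average the three forming and breaking bonds stand at 46% of their change in bond order. The blind forecast that the transition state would be central holds: the transition state is central.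

The sequence along the path can be read as well: along the path C5-Cl7 lags behind C9-B2, and along the path B2-Cl7 lags behind C9-B2. Along the path C5-Cl7 and B2-Cl7 change together.

Now the motion of the atoms across the saddle. Of the stretching of the three forming and breaking bonds in the imaginary mode, C5-Cl7 makes up 75%.

Charges give a further view of the same atoms. The chlorine on the move has a charge of -0.08 e on Cl7 at the reactant end of the path and then a charge of -0.21 e on Cl7 at the transition state. Its new neighbour shows a charge of -0.06 e on C5 at the reactant end of the path and then a charge of 0.19 e on C5 at the transition state.

The orbitals of the separate partners come next. The gap from the HOMO of partner A to the LUMO of partner B at B3LYP-D3(BJ)/def2-SVP, 5.6 eV, is smaller than the gap from the HOMO of partner B to the LUMO of partner A at B3LYP-D3(BJ)/def2-SVP, 9.9 eV.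

That leaves the energies, and their convention belongs here: the level is PBE0-D3(BJ)/def2-TZVP//B3LYP-D3(BJ)/def2-SVP in the gas phase and the energies are given in free energy (low modes after Grimme, 1 atm), unless something else is named; a barrier is counted from the complex of the two partners. Splitting the climb into its parts needs the two distorted partners. The electronic distortion energy of partner A at B3LYP-D3(BJ)/def2-SVP in the gas phase, 21.7 kcal/mol, is smaller than that of partner B, 30.4 kcal/mol. The 21.7 kcal/mol of electronic energy to distort partner A, the 30.4 kcal/mol of electronic energy to distort partner B and the electronic interaction energy of -41.3 kcal/mol between them add up to the barrier of 10.8 kcal/mol in electronic energy above the separated molecules at B3LYP-D3(BJ)/def2-SVP in the gas phase.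

Across the whole step the calculation gives a reaction energy in free energy (low modes after Grimme, 1 atm) between the minima at the two ends of the path at PBE0-D3(BJ)/def2-TZVP//B3LYP-D3(BJ)/def2-SVP in the gas phase that comes to -6.0 kcal/mol. For the climb from the complex, the last thing you asked about, it gives a 17.9 kcal/mol barrier in free energy (low modes after Grimme, 1 atm) above the complex of the two partners at PBE0-D3(BJ)/def2-TZVP//B3LYP-D3(BJ)/def2-SVP in the gas phase. The blind forecast of 24.0 kcal/mol for the barrier in free energy (low modes after Grimme, 1 atm) above the complex of the two partners at PBE0-D3(BJ)/def2-TZVP//B3LYP-D3(BJ)/def2-SVP in the gas phase came out 6.1 kcal/mol too high.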